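Here is the step as drawn, so take a moment over it with me: `FC(F)[C:4]#[N+:6][S-:1].CO[C@H](C)[CH:2]=[O:5]>>CO[C@H](C)[C@H:2]1[C:4](C(F)F)=[N:6][S:1][O:5]1`. What sits at the reacting atoms? On C4 you find a difluoromethyl group, and on C2 a hydrogen atom and a carbon that bears a methoxy group, a methyl group and a hydrogen atom. As drawn, from left to right, this step is a 1,3-dipolar cycloaddition of a nitrile sulfide to a carbonyl group. This way round is one of two ways in which these two partners could add; calculation alone does not settle which way such partners take in an experiment.

What are the two molecules, then? On the left you have a nitrile sulfide whose chain runs C4, N6, S1, with a formal positive charge on N6 and a formal negative charge on S1. Its partner is an aldehyde with C2 as its carbonyl carbon, O5 as its carbonyl oxygen and a stereocentre right next to C2. And on the right? The product is one neutral molecule with a five-membered ring. You meet C2, C4, N6, S1 and O5 in turn as you go round that ring. Which bonds are new? C4-C2 forms, and S1-O5 forms. Which bonds are drawn differently on the two sides? C4-N6 is drawn triple on the left and double on the right. C2-O5 drops to a single bond. C2 is a new stereocentre, drawn as one configuration.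

The geometries come from B3LYP-D3(BJ)/def2-SVP and stay the same at both levels; each reaction energy is taken between the separate, relaxed molecules of the two sides; electronic energies in the gas phase are used throughout. This step's reaction energy is -26.6 kcal/mol at B3LYP-D3(BJ)/def2-SVP and -37.1 kcal/mol at ωB97M-V/def2-TZVP: a shift of -10.5 kcal/mol. For this class (63 counted steps), the median shift is -8.3 kcal/mol, with eight of ten between -10.0 kcal/mol and -6.9 kcal/mol; this step is not among those counted; it lies under that span. For a further step in this class, the class's rule gives that step's reaction energy at ωB97M-V/def2-TZVP as the one at B3LYP-D3(BJ)/def2-SVP less 8.3 kcal/mol, allowing 1.7 kcal/mol, as far as that span reaches from the median; such a margin covers the move from one level to the other and says nothing of the error left at the second. Worked on this step, -26.6 kcal/mol less 8.3 kcal/mol makes -34.9 kcal/mol, against -37.1 kcal/mol at ωB97M-V/def2-TZVP; the two values lie 2.2 kcal/mol apart, outside the margin.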